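What the forecaster could see was the drawn reaction, `C[CH2:5][CH:2](N)[NH:6][C:3](=O)O>>[H]/[N:6]=[CH:2]/N.C[CH2:5][C:3](=O)O`, the list of bonds that change, and the level and medium of the calculation. What it could not see was any length, bond order, charge or energy. The drawn structures say this much. In the reactant `C[CH2:5][CH:2](N)[NH:6][C:3](=O)O`, C2 carries the ethyl group through C5, an amino group, and N6, and N6 in turn is bonded to the carboxyl carbon C3. On the product side stand two molecules, `[H]/[N:6]=[CH:2]/N` and `C[CH2:5][C:3](=O)O`. Between the two sides C5-C3 forms, while C2-C5 breaks and N6-C3 breaks. C2-N6 rises to a double bond. The four reacting atoms C5, C2, N6 and C3 make up a ring of four atoms at the transition state.

The forecaster reasoned that a four-centre exchange which severs a carbon-carbon single bond and moves a saturated carbon would be electronically unfavourable. It expected the barrier to be very high for that reason. The forecaster thought that two features would take something off this height. In the forecaster's view the amino group on C2 should stabilise cationic character developing in the C2-N6 fragment. The forecaster argued that C3 could accept the migrating carbon. On the geometry, the forecaster pictured C5 as substantially detached from C2, so that C2-C5 should be strongly stretched. It reasoned that C3 would have to stay anchored to N6 while C5 approaches, and it expected N6-C3 to be elongated to a lesser degree. The forecaster judged both breaking bonds to be significantly but incompletely stretched, and it concluded that the transition state would be central.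

The saddle point and the energies are the RGD1 data set's: electronic energies at B3LYP-D3/TZVP in the gas phase, each side as the set optimised it, each molecule on its own. The set assigned the saddle point to this reaction with a trained classifier and reports no path followed from it at a DFT level. Bond orders (Wiberg, IAO basis) and IAO charges are ours, at B3LYP-D3(BJ)/def2-SVP on the set's geometries.

The geometry of the four-membered ring comes first. The optimised saddle point has C2-C5 measuring 2.44 Å at the transition state. For this bond, the forecast of 2.30 Å for C2-C5 was 0.14 Å too short, which counts as a hit. The other breaking bond is a different matter: the same structure shows N6-C3 measuring 1.49 Å. The forecast of 1.90 Å for N6-C3 was 0.41 Å too long. The forming contact completes the set of distances, with C5-C3 measuring 2.16 Å.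

The bond orders describe the same structure in another currency. Across the ring the analysis assigns a bond order of 0.21 for C2-C5 and a bond order of 0.85 for N6-C3. The new carbon-carbon contact carries a bond order of 0.40 for C5-C3, and beside it stands a bond order of 1.16 for C2-N6. Expressed as shares of each bond's change between the reactant and the products, C2-C5 has made 78% of its change in bond order, and N6-C3 has made 29% of its change in bond order. For the forming bond, C5-C3 has made 41% of its change in bond order. Two pairwise statements can be made on these shares: at the transition state, C2-C5 is further along than C5-C3, and C2-C5 is further along than N6-C3 at the transition state. The average over the set is the figure that bears on the position of the saddle point: the three forming and breaking bonds have made 49% of their change in bond order on average at the transition state. As to that position, the blind forecast that the transition state would be central holds: the saddle point is central.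

The energies remain. The two sides differ by a 19.0 kcal/mol reaction energy. For the back reaction the data set implies a 70.2 kcal/mol reverse barrier above the separate products. In the forward direction the saddle point stands at a barrier of 89.2 kcal/mol above the reactant. Against this value, the blind forecast of 85.0 kcal/mol for the barrier was 4.2 kcal/mol too low.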